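Which bonds have to be made and broken in `FC(F)[S@@:3]([S:5][CH3:7])=[O:1]>>[CH2:7]=[S:5].FC(F)[S:3][OH:1]`? You make one, H7-O1, and you break two, H7-C7 and S5-S3. The step drawn here, read from left to right, is a syn elimination of a thiosulfinate over five centres, giving a thiocarbonyl compound and a sulfenic acid. What does the reactant `[CH3:7][S:5][S@@:3](=[O:1])C(F)F` carry at its reacting atoms? S3 is a stereocentre and bears three groups: the difluoromethyl group, O1 as a double-bonded oxygen, and S5. S5 links S3 to C7, and C7 is a methyl carbon with H7 as one of its three hydrogens. Which atoms make up the reacting core? At the saddle point, H7, O1, S3, S5 and C7 form a ring of five atoms. What is new in the products? In `[CH2:7]=[S:5]`, C7-S5 rises to a double bond, and C7 now bears two hydrogens. In `[OH:1][S:3]C(F)F`, S3-O1 drops to a single bond, O1 bears the former H7, and S3 bears the difluoromethyl group and O1.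

Barriers from the reactant at its lowest located minimum, in electronic energy, in the gas phase, on geometries optimised at B3LYP-D3(BJ)/def2-SVP. This step's barrier is 26.6 kcal/mol at M06-2X/def2-TZVP and 28.3 kcal/mol at ωB97M-V/def2-TZVP: it moves by +1.7 kcal/mol. The median move among 96 steps of its class computed alike is +2.1 kcal/mol; the middle eight tenths reach from +1.8 kcal/mol to +2.2 kcal/mol: this step lies under the lower end of that span. Take what M06-2X/def2-TZVP gives for the barrier of a next step computed alike, add the class's median, and the result estimates the ωB97M-V/def2-TZVP barrier within an allowance of 0.3 kcal/mol: no fewer than eight of ten counted steps lay within the allowance. The bare distance between this step's two barriers is 1.7 kcal/mol; the sum with the median is 28.7 kcal/mol, 0.4 kcal/mol the distance left: outside the allowance. This step is itself among the 96 steps counted.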